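How high is the barrier when the phthalimide oxyl meets this substrate? The reaction as drawn: `n1c2c(Nc3cc(C(C)(C)C)ccc3C)nc(nc2n(c1)C)N1[CH2:7]C(C)(N(CC1)c1ccc(cc1)OC)C.C1([N:5]([O:4])C(=O)c2ccccc21)=O>>N1([CH:7]C(C)(C)N(c2ccc(cc2)OC)CC1)c1nc2n(C)cnc2c(Nc2cc(ccc2C)C(C)(C)C)n1.c1ccc2c(C([N:5](C2=O)[OH:4])=O)c1`

The drawing shows a hydrogen atom transfer to the phthalimide N-oxyl radical.

Reading the drawing, C7-H7 breaks and H7-O4 forms. The substrate has a six-membered ring holding two nitrogens. C7 is a methylene carbon of that ring, bonded to the nitrogen that carries the purine and to the carbon that carries two methyl groups. The ring's other nitrogen carries the methoxyphenyl group. On the other partner, O4 is bonded to N5, the imide nitrogen, which is bonded to two carbonyl groups. In the product, C7 keeps one hydrogen and has an unpaired electron, and O4 carries the former H7.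

Open questions for later me: how far has H7 moved from C7 toward O4 in the transition structure? Does N5-O4 respond, given that it is drawn single on both sides? What does all this cost, and how do the two sides compare in energy?

The calculation places H7-O4 at 1.27 Å and C7-H7 at 1.29 Å at the saddle point. The reference lengths are a C7-H7 distance of 1.09 Å at the start of the path and an H7-O4 distance of 0.99 Å at the product end. For N5-O4, the computed geometries give an N5-O4 distance of 1.25 Å at the reactant end, an N5-O4 distance of 1.33 Å at the saddle and an N5-O4 distance of 1.36 Å at the path's end.

Now the cost. In these notes, gas-phase electronic energy is meant, counted from the partners' complex. Behind both geometries and energies stands a neural network potential named OrbMol v2. The potential stands in for ωB97M-V/def2-TZVPD. A small network taught on like steps at the potential's target DFT level adjusted the electronic energies and left the geometries unchanged. The step needs a barrier that comes to 19.4 kcal/mol. And the balance of the step is a reaction energy that comes to 9.4 kcal/mol from start to end of the path, the products staying together as one complex. The start is one located arrangement of the partners, in one conformer, which need not be the lowest. The electronic energies include no zero-point energy, and a hydrogen moves in this step.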